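The forecaster could see the structures and the bonds that change; it could see no number of the calculation, neither a length nor an energy. The reaction as drawn is `O=[N+]([O-])c1ccc([C:6]#[N+:3][O-:1])cc1.C[C:4](F)=[CH2:2]>>C[C@@:4]1(F)[C:6](c2ccc([N+](=O)[O-])cc2)=[N:3][O:1][CH2:2]1`. As drawn, from left to right, this step is a 1,3-dipolar cycloaddition of a nitrile oxide to an alkene. Partner A is `O=[N+]([O-])c1ccc([C:6]#[N+:3][O-:1])cc1`, which bears O1, N3 and C6, and partner B is `[CH2:2]=[C:4](C)F`, which bears C2 and C4. What can anyone read off these drawings? Two bonds form, C6-C4 and O1-C2. The product ring holds five atoms: C6, N3, O1, C2 and C4. C6 carries an aryl ring with a nitro group, C4 carries a fluorine and a methyl group, and C2 is a methylene end.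

From there, the forecaster reasoned that the nitro group would make C6 more electrophilic. It expected the forming C6-C4 bond to be the shorter of the two at the transition state. It expected O1-C2 to be the longer one. The forecaster pictured long forming bonds and a ring still far from closed at that point. It concluded that the transition state would be early. The forecaster reasoned that the complex of the two partners would lie below the separated molecules, and it guessed a figure for the barrier above that complex.

Three things now have to be known: how long the new bonds are, how much bond they hold, and how high the barrier stands. Lengths can be checked first. The optimised saddle point has C6-C4 measuring 2.20 Å at the transition state. The forecast of 2.20 Å for C6-C4 came out exactly right, which counts as a hit. The second new bond appears in the same structure, with O1-C2 measuring 2.25 Å. The forecast of 2.42 Å for O1-C2 came out 0.17 Å too long. What are these distances to be compared with? The product has C6-C4 measuring 1.52 Å at the product end of the path and O1-C2 measuring 1.44 Å.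

A distance still leaves open how much bond is present, and that needs a measure of its own. Charges are IAO charges and bond orders are Wiberg bond orders in the IAO basis, at B3LYP-D3(BJ)/def2-SVP. The two new contacts show C6-C4 with a bond order of 0.31 at the transition state and O1-C2 with a bond order of 0.26. The bonds already present in the partners stand at C6-N3 with a bond order of 2.02, C4-C2 with a bond order of 1.57 and N3-O1 with a bond order of 1.42. On average the two forming bonds stand at 30% of their change in bond order. The blind forecast that the transition state would be early holds: the transition state is early.

Does charge pass from one partner to the other by then? Partner A has taken up 0.06 e of charge at the transition state, and partner B has given up 0.06 e of charge at the transition state. Which pairing of frontier orbitals has the narrower gap? The gap from the HOMO of partner A to the LUMO of partner B at B3LYP-D3(BJ)/def2-SVP, 7.6 eV, is larger than the gap from the HOMO of partner B to the LUMO of partner A at B3LYP-D3(BJ)/def2-SVP, 3.8 eV.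

That leaves the energies, and a sceptic wants the convention fixed before any figure is taken seriously. Barriers are counted from the complex of the two partners; unless something else is named they are given in electronic energy, in the gas phase, at PBE0-D3(BJ)/def2-TZVP//B3LYP-D3(BJ)/def2-SVP. For the step as a whole, the calculation has a -39.2 kcal/mol reaction energy in electronic energy between the minima at the two ends of the path at PBE0-D3(BJ)/def2-TZVP//B3LYP-D3(BJ)/def2-SVP in the gas phase. What does it cost to reach the saddle point? Both partners must be deformed, and the electronic distortion energy of partner B at B3LYP-D3(BJ)/def2-SVP in the gas phase, 8.4 kcal/mol, is smaller than that of partner A, 22.2 kcal/mol. Set against that stands an electronic interaction energy of -17.5 kcal/mol between the two distorted partners at the transition state at B3LYP-D3(BJ)/def2-SVP in the gas phase. Next comes a 13.1 kcal/mol barrier in electronic energy above the separated molecules at B3LYP-D3(BJ)/def2-SVP in the gas phase. Beside it stands a 20.9 kcal/mol barrier in electronic energy above the complex of the two partners at B3LYP-D3(BJ)/def2-SVP in the gas phase. The depth of the complex is no sharp number here: in a double-zeta basis close partners borrow each other's basis functions, and that lowers both the complex and the transition state by a few kcal/mol against the separated molecules. What does a continuum medium do to the picture? Going from the gas phase to the SMD (solvation model based on density) continuum model of acetonitrile at B3LYP-D3(BJ)/def2-SVP, in electronic energy, raises the barrier, counted from the separated molecules, by 2.0 kcal/mol. Going from the gas phase to the SMD (solvation model based on density) continuum model of toluene at B3LYP-D3(BJ)/def2-SVP, in electronic energy, raises the barrier, counted from the separated molecules, by 1.7 kcal/mol.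

How much hangs on the choice of functional? One further single point gives a 25.3 kcal/mol barrier in electronic energy above the complex of the two partners at M06-2X/6-311+G(d,p)//B3LYP-D3(BJ)/def2-SVP in the gas phase. Another gives a 24.0 kcal/mol barrier in electronic energy above the complex of the two partners at ωB97M-V/def2-TZVP//B3LYP-D3(BJ)/def2-SVP in the gas phase. The reference figure of this account is a 21.4 kcal/mol barrier in electronic energy above the complex of the two partners at PBE0-D3(BJ)/def2-TZVP//B3LYP-D3(BJ)/def2-SVP in the gas phase. The blind forecast of 12.0 kcal/mol for the barrier in electronic energy above the complex of the two partners at PBE0-D3(BJ)/def2-TZVP//B3LYP-D3(BJ)/def2-SVP in the gas phase came out 9.4 kcal/mol too low.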